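`C[N+:2]1(C)[CH-:6][C@@H:5]1C(O)O`

The bond that has to break is N2-C5. That is the only bond lost, and no new bond between atoms is drawn. The starting material `C[N+:2]1(C)[CH-:6][C@@H:5]1C(O)O` holds N2, C6 and C5 in a ring of three atoms. N2 carries two methyl groups and a formal positive charge, C6 carries the formal negative charge, and C5 carries the carbon with the two hydroxyl groups. In the product `C[N:2](C)/[CH:6]=[CH:5]/C(O)O` the ring is open. N2 is a neutral dimethylamino nitrogen still attached to C6, both formal charges are gone, and C6-C5 rises to a double bond. At the saddle point the reacting atoms form a ring of three atoms.

The saddle point and the minima on both sides of it were optimised at B3LYP-D3(BJ)/def2-SVP in the gas phase. The two other levels were then applied as single points on those same geometries. For somebody who wants to quote a barrier for this ring opening, the practical questions are plain ones. How high is the climb out of the starting ring at the level that found the geometries? What do the other two levels give for the same climb? What does each level give for the energy of the whole step? By how many units does the barrier move when the level is changed?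

A word on bookkeeping comes before any energy: what follows is electronic energy at B3LYP-D3(BJ)/def2-SVP in the gas phase wherever nothing else is named, with each barrier counted from the minimum at the reactant end of the path.

For the climb, the calculation finds that on the geometries optimised at B3LYP-D3(BJ)/def2-SVP, the saddle point's and those of the minima on both sides, the barrier in electronic energy above the minimum at the reactant end of the path in the gas phase comes to 25.9 kcal/mol at M06-2X/def2-TZVP, 24.0 kcal/mol at ωB97M-V/def2-TZVP and 19.9 kcal/mol at B3LYP-D3(BJ)/def2-SVP.

Next comes the energy of the whole step, from ring to open chain. At the geometry's own level the calculation gives a reaction energy of -55.5 kcal/mol in electronic energy between the minima at the two ends of the path at B3LYP-D3(BJ)/def2-SVP in the gas phase. The first of the single-point levels gives a reaction energy of -52.0 kcal/mol in electronic energy between the minima at the two ends of the path at M06-2X/def2-TZVP//B3LYP-D3(BJ)/def2-SVP in the gas phase. The second gives a reaction energy of -52.3 kcal/mol in electronic energy between the minima at the two ends of the path at ωB97M-V/def2-TZVP//B3LYP-D3(BJ)/def2-SVP in the gas phase.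

That leaves the shifts of the barrier against the geometry's own level, taken in the same sequence of levels. According to the calculation, going from B3LYP-D3(BJ)/def2-SVP to M06-2X/def2-TZVP//B3LYP-D3(BJ)/def2-SVP, in electronic energy in the gas phase, raises the barrier, counted from the minimum at the reactant end of the path, by 6.0 kcal/mol. Likewise, going from B3LYP-D3(BJ)/def2-SVP to ωB97M-V/def2-TZVP//B3LYP-D3(BJ)/def2-SVP, in electronic energy in the gas phase, raises the barrier, counted from the minimum at the reactant end of the path, by 4.1 kcal/mol.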